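As drawn, with labels on the reacting atoms, the step is `C[n:4]1[n:5][c:7](-c2cccc(Cl)c2)[o:2][c:8]1=O>>C[N-:4][N+:5]#[C:7]c1cccc(Cl)c1.O=[C:8]=[O:2]`. The step drawn here, read from left to right, is a loss of carbon dioxide from a 1,3,4-oxadiazol-2(3H)-one to a nitrile imine. A methyl group sits on N4, and a phenyl group bearing a chlorine atom at a meta position sits on C7. C8 holds an exocyclic carbonyl oxygen, while N5 and O2 bear no group at all. The reactant is a five-membered ring made of two nitrogen atoms, two carbon atoms and one oxygen atom. Going round it from the methyl-bearing nitrogen, N4 is bonded to N5, N5 to C7, C7 to O2, O2 to C8, and C8 back to N4. Each ring carbon therefore lies between a nitrogen and the ring oxygen: C7 between N5 and O2, C8 between O2 and N4. The drawn reactant carries no formal charges.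

Setting the two sides of the reaction against each other, two bonds break: C7-O2 and N4-C8. These two bonds share no atom. On one side of the ring, C8-O2 lies between them; on the other side, N4, N5 and C7 do. No bond forms between atoms that are apart in the reactant, as each pair bonded in the products is already bonded in the ring. The methyl group and the chlorophenyl group appear unchanged on both sides, attached to the same atoms.

The ring atoms N4, N5 and C7 leave as an open chain, the nitrile imine, with the methyl group at one end and the chlorophenyl group at the other. In that product as drawn, N4 carries a formal negative charge, N5 carries a formal positive charge, and C7-N5 appears as a triple bond. The remaining ring atoms, O2 and C8, leave with the carbonyl oxygen as carbon dioxide, a neutral molecule in which C8-O2 appears as a double bond. C8 is the central carbon of that molecule, bonded to O2 and to its former carbonyl oxygen.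

At B3LYP-D3(BJ)/def2-SVP in the gas phase: electronic energies, counted from the minimum at the reactant end of the path; a bond's progress is the share made of its change in Wiberg bond order between the path's two ends. 55.4 kcal/mol is the barrier, +42.8 kcal/mol the reaction energy. The saddle point has C7-O2 at 2.47 Å (bond order 0.12) and N4-C8 at 1.67 Å (bond order 0.61). On the mean the two breaking bonds have come 68% of their way at the saddle point; the 44 steps of its class computed alike show a median of 70%, eight of ten between 68% and 70%: this step lies at the lower edge of that span, within a point of its end. Up to a reaction energy of +37.1 kcal/mol, their median, these steps make up the less uphill half, with saddle points at a median of 70%; the other half at 70%: within a point of each other: in this class the two halves do not part; this step is of the more uphill half. Three classes, computed alike and ordered by their median reaction energies, each with that median and, behind it, the median of how far the bonds have come at its saddle points: 57 steps of the kind a 1,3-dipolar cycloaddition of an azomethine imine to an alkyne: -58.7 kcal/mol, 24%; 245 steps of the kind a [2+2] cycloaddition of two ketenes to a 4-alkylidene beta-lactone (the diketene type): -30.7 kcal/mol, 33%; this step's own class, 44 steps: +37.1 kcal/mol, 70%. Of every 100 steps of this step's class 98 have the bond in C7-O2's place further along at the saddle point, 0 the one in N4-C8's place, and in 2 the two are level or no call can be made; in this step C7-O2 is the further along. A next step of this step's class has 2 points to allow for around the class's median: eight of ten or more of its steps keep within that.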